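The fused ring core, the pyridine ring with its methyl group and the cyclohexyl carbamate stay the same on both sides of the step in this molecule: `c1(NC(OC2CCCCC2)=O)cc(cnc1C)-c1ccn2c(c1)[n:7][c:2](n2)[NH:4][C:5]([CH3:6])=[O:1]`. No bond forms or breaks: this is a rotation around the carbon-nitrogen bond of an N-aryl amide. Atom C5 carries O1 and the methyl carbon C6. Atom N4 carries H4 and C2, a carbon of the fused core that is also bonded to the ring nitrogen N7. The acetyl group on N4 is the part that turns, and the carbamate on the other ring stands apart from the motion. A neural network potential named OrbMol v2 supplied the energies and structures. The drawing leaves several questions open. Which group faces O1 at each end of the turn? By which path do the two groups on N4 pass the carbonyl? How far does the bond about which the turn runs stretch at the top, and does N4 keep its geometry there? Does the bond from N4 to the ring stay still? What does the turn cost in energy?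

The three points can now be read in order. Before the turn H4 stands on the side of O1, and after the turn C2 does. At the transition state both groups on N4 lean toward O1, one on each face of the carbonyl plane. The torsion O1-C5-N4-H4 is about 0° before the turn, 73° at the saddle point and about 170° after the turn. At the saddle point the torsion O1-C5-N4-C2 comes to -57°; it is about 180° before the turn and about 0° after the turn. At the saddle point C5-N4 measures 1.46 Å; it is 1.39 Å before the turn and 1.39 Å after the turn. Before the turn the total of the bond angles around N4 is 360°, at the transition state about 340°, after the turn 360°. N4-C2 turns as well on the way; before the turn the twist about N4-C2 (zero when flat) is about 5°, at the saddle point about 40°, after the turn about 20°. OrbMol v2 approximates ωB97M-V in def2-TZVPD. The acetyl group supplies two further readings. Before the turn C5-O1 is 1.21 Å, at the saddle point 1.20 Å, after the turn 1.20 Å. C5-C6 runs from 1.50 Å through 1.50 Å at the saddle point to 1.51 Å. The energies come last. The zero is the starting minimum, in gas-phase electronic energy. The turn passes over a barrier of 14.3 kcal/mol. The path was followed from one initial conformer. Counted from the start, the final form is 4.8 kcal/mol higher. The final form then faces a return barrier of 9.5 kcal/mol. Just one of the two paths over the top was computed.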